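Which bonds change between the labelled atoms of this diazo ketone, what stands at those atoms, and what does its barrier come to? The reaction as drawn is `C[C@@H:2](CC#N)[C:8](=O)[CH:5]=[N+:3]=[N-:6]>>C[C@@H:2](CC#N)[CH:5]=[C:8]=O.[N:3]#[N:6]`, with a diazo group on C5 and a carbonyl group on the neighbouring carbon, C8. As drawn, from left to right, this step is a Wolff rearrangement.

The reacting atoms form a chain: C2, C8, C5, N3, N6. C2 is a stereocentre and bears a hydrogen, a methyl group and a methylene group that carries the cyano group. No bond of the methyl, methylene or cyano groups is on the list of bonds that change. C8 has three neighbours as drawn: C2, C5 and the carbonyl oxygen. C5 has three as well: its hydrogen, C8 through a single bond and N3 through a double bond. N3 carries the formal positive charge, N6 at the end of the chain carries the formal negative charge, and N3-N6 is drawn as a double bond.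

One molecule gives two, and five bonds change in the same step. C5-N3 breaks, and N3-N6 rises to a triple bond, which gives dinitrogen, `N#N`, with both formal charges gone. C2-C8 breaks, and C2-C5 forms as a new bond. C8-C5 rises to a double bond. The carbon product `C[C@H:2]([CH:5]=[C:8]=O)CC#N` is a ketene: C5 now bears its hydrogen, C2 and a double bond to C8, while C8 has two neighbours, C5 and the oxygen, with a double bond to each.

B3LYP-D3(BJ)/def2-SVP for energies, geometries and harmonic frequencies alike, an ideal gas at 298.15 K and 1 atm; in this class one molecule passes through the saddle point, and barriers count from the reactant at its lowest located minimum. The Gibbs free energy of activation is the electronic barrier plus the changes in zero-point energy and thermal enthalpy, plus the entropy term, which is minus the temperature times the change in entropy. The barrier goes from 43.2 kcal/mol in electronic energy to 38.5 kcal/mol in free energy: by -4.7 kcal/mol. One molecule keeps its translation and nearly all its rotation: the entropy term alone comes to -1.7 kcal/mol. 104 reactions counted for the class: a median correction of -4.9 kcal/mol, four in five between -5.6 kcal/mol and -3.6 kcal/mol; here it lies inside that range. For a further reaction of the class: its electronic barrier less 4.9 kcal/mol, margin 1.3 kcal/mol: enough in at least four of five counted reactions. 43.2 kcal/mol less 4.9 kcal/mol leaves 38.3 kcal/mol; computed: 38.5 kcal/mol; the gap, 0.2 kcal/mol, lies inside the margin. With the geometries unchanged, a better level, ωB97M-V/def2-TZVP, gives this step an electronic barrier of 33.5 kcal/mol.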